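I start with what is drawn: `C=C/[CH:5]=[N+:9](\C)[CH2-:8].CC[C:3]#[CH:7]>>C=C[C@H:5]1[N:9](C)[CH2:8][C:3](CC)=[CH:7]1`. C5 carries a vinyl group and one hydrogen. N9 carries a methyl group and is bonded to both C5 and C8. C8 is a bare methylene end with the negative formal charge, and N9 has the positive one. On the other partner, C3 carries an ethyl group and C7 is the terminal carbon with its hydrogen. Two bonds form, C5-C7 and C8-C3. The product keeps a double bond between C3 and C7, the C5-N9 double bond becomes single, and the new ring has five members with N9 among them.

As drawn, from left to right, this step is a 1,3-dipolar cycloaddition of an azomethine ylide to an alkyne.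

Now I ask how high the barrier should be. The forecaster reasoned that the ylide would be very reactive because its frontier orbitals would sit high. The forecaster thought the unactivated alkyne would be a modest partner. It reasoned that the gap between the frontier orbitals would be small. It reasoned that the vinyl group on C5 would stabilize the ylide a little and would add some cost to the barrier.

And the whole step? The forecaster reasoned that one pi bond of the alkyne and the weak pi system of the ylide would be traded for two strong sigma bonds. It thought the conjugation lost at C5 would trim that gain slightly.

Time to put energies on this. The setting, unless another is named: electronic energy, ωB97M-V/def2-TZVP//B3LYP-D3(BJ)/def2-SVP, the gas phase, with a barrier measured from the separated molecules. The calculation finds a 1.4 kcal/mol barrier at ωB97M-V/def2-TZVP//B3LYP-D3(BJ)/def2-SVP in the gas phase, in electronic energy, above the separated molecules. The blind forecast of 10.0 kcal/mol for the barrier in electronic energy above the separated molecules at ωB97M-V/def2-TZVP//B3LYP-D3(BJ)/def2-SVP in the gas phase proved 8.6 kcal/mol too high.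

I take the second starting point now. It yields a 5.9 kcal/mol barrier at ωB97M-V/def2-TZVP//B3LYP-D3(BJ)/def2-SVP in the gas phase, in electronic energy, above the complex of the two partners.

Now I walk through the other ways to count this climb, one at a time. First comes a 2.7 kcal/mol barrier at ωB97M-V/def2-TZVP//B3LYP-D3(BJ)/def2-SVP in the gas phase, in electronic energy with zero-point energy, above the separated molecules. Next I note a 2.2 kcal/mol barrier at ωB97M-V/def2-TZVP//B3LYP-D3(BJ)/def2-SVP in the gas phase, in enthalpy, above the separated molecules. The following stop is a 14.8 kcal/mol barrier at ωB97M-V/def2-TZVP//B3LYP-D3(BJ)/def2-SVP in the gas phase, in free energy (harmonic, 1 atm), above the separated molecules.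

The low modes need a word. The treatment after Grimme gives each vibration an entropy between that of a harmonic oscillator and that of a free rotor, closer to the rotor the softer the vibration, while zero-point energy and enthalpy stay harmonic. With it I reach a 15.5 kcal/mol barrier at ωB97M-V/def2-TZVP//B3LYP-D3(BJ)/def2-SVP in the gas phase, in free energy (low modes after Grimme, 1 atm), above the separated molecules.

One change remains, the standard state. I write down a 12.9 kcal/mol barrier at ωB97M-V/def2-TZVP//B3LYP-D3(BJ)/def2-SVP in the gas phase, in free energy (harmonic, 1 M), above the separated molecules. Its partner with the Grimme treatment is a 13.6 kcal/mol barrier at ωB97M-V/def2-TZVP//B3LYP-D3(BJ)/def2-SVP in the gas phase, in free energy (low modes after Grimme, 1 M), above the separated molecules.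

Now I go to where the step leads. The path ends with a -76.5 kcal/mol reaction energy at ωB97M-V/def2-TZVP//B3LYP-D3(BJ)/def2-SVP in the gas phase, in electronic energy, between the minima at the two ends of the path. The geometry level shows a -70.1 kcal/mol reaction energy at B3LYP-D3(BJ)/def2-SVP in the gas phase, in electronic energy, between the minima at the two ends of the path. The step also has a -82.8 kcal/mol reaction energy at ωB97M-V/def2-TZVP//B3LYP-D3(BJ)/def2-SVP in the gas phase, in electronic energy, between the separate, relaxed molecules of the two sides. The blind forecast of -68.0 kcal/mol for the reaction energy in electronic energy between the separate, relaxed molecules of the two sides at ωB97M-V/def2-TZVP//B3LYP-D3(BJ)/def2-SVP in the gas phase proved 14.8 kcal/mol too high.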